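The bonds that have to be made and broken are all labelled for you in this reaction: `O=[C:3]=[CH:2]Cl.CCO[CH:9]=[CH2:1]>>CCO[C@@H:9]1[C:3](=O)[C@@H:2](Cl)[CH2:1]1`. As drawn, from left to right, this step is a [2+2] cycloaddition of a ketene with an alkene to a cyclobutanone. Which bonds are they? Two are new: C2-C1 forms and C3-C9 forms. Two others change order: C2-C3 drops to a single bond, and C9-C1 drops to a single bond. Does any bond break outright? No: as drawn, every atom of both molecules is still there in the product.

Take the left-hand molecule, chloroketene. C3 is the central ketene carbon, with one double bond to oxygen and another to C2. C2 carries one hydrogen and one chlorine. And the right-hand molecule? That is ethyl vinyl ether. The double bond joins C9 and C1. C9 carries one hydrogen and the ethoxy group, attached through its oxygen, and C1 is the methylene end, with two hydrogens.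

Which atom pairs with which? Read the labels: the methylene end C1 bonds to the chlorine-bearing C2, and the ethoxy-bearing C9 bonds to the central ketene carbon C3. The carbon-oxygen double bond at C3 is the same on both sides of the arrow.

What is new in the product? A four-membered ring of C1, C2, C3 and C9. In it, C3 is a ketone carbon flanked by C2 and C9, C2 bears the chlorine and one hydrogen, C9 bears the ethoxy group and one hydrogen, and C1 is a ring methylene. C2 and C9 are stereocentres, each drawn with a defined configuration.

On geometries from B3LYP-D3(BJ)/def2-SVP throughout: electronic energies in the gas phase, with barriers from the separated molecules. +0.1 kcal/mol: by so much this step's barrier moves from M06-2X/def2-TZVP, 21.6 kcal/mol, to ωB97M-V/def2-TZVP, 21.7 kcal/mol. Among the 87 steps of its class computed alike the median move is +0.1 kcal/mol; between -0.5 kcal/mol and +0.5 kcal/mol lie eight of ten: this step lies inside that span. Between M06-2X/def2-TZVP and ωB97M-V/def2-TZVP the class's median move is small, +0.1 kcal/mol: on a next step of this class computed alike it is the allowance that counts: 0.6 kcal/mol around the barrier at M06-2X/def2-TZVP with the median added, as in eight of ten or more of these steps. On this step itself 21.6 kcal/mol with the median added gives 21.7 kcal/mol, 0.0 kcal/mol from the 21.7 kcal/mol at ωB97M-V/def2-TZVP: within that allowance; without the median added the miss is 0.1 kcal/mol; this step is one of the 87 steps counted.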